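How high is the barrier of the step that joins `[CH2:7]=[C:8](C)C` to `[CH2:6]=[C:9]([CH3:5])C(=C)O` at each of four levels of theory, on one set of geometries?

The ring in which the bonds change has six atoms at the saddle point: C5, H5, C7, C8, C6 and C9. In `[CH2:6]=[C:9]([CH3:5])C(=C)O`, C5 is a methyl carbon on C9, and C6 is the methylene end of the double bond at C9. The other neighbour of C9 is the carbon that bears the hydroxyl group. In `[CH2:7]=[C:8](C)C`, C7 is the methylene end of the double bond at C8, and C8 bears two methyl groups.

Two bonds form in the same step, C7-H5 and C8-C6, and C5-H5 breaks. C9-C5 rises to a double bond. C6-C9 drops to a single bond, and C8-C7 drops to a single bond. The product is `C=C(O)[C:9](=[CH2:5])[CH2:6][C:8](C)(C)[CH3:7]`, in which C8 carries three methyl groups and C6, and C7 has become one of those methyl groups.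

The saddle point and the minima on both sides were optimised at B3LYP-D3(BJ)/def2-SVP in gas phase. Every other level is a single point on those geometries. Two questions are open. Which way does the barrier shift at each of the other levels, and by how much? And how high is it at each of them?

The level is B3LYP-D3(BJ)/def2-SVP in the gas phase and the energies are given in electronic energy, unless something else is named; a barrier is counted from the separated molecules.

The level with the same basis set comes first: going from B3LYP-D3(BJ)/def2-SVP to B3LYP/def2-SVP//B3LYP-D3(BJ)/def2-SVP, in electronic energy in the gas phase, raises the barrier, counted from the separated molecules, by 9.1 kcal/mol. Two levels remain, each with another functional and another basis set. Taking the first of them, going from B3LYP-D3(BJ)/def2-SVP to M06-2X/def2-TZVP//B3LYP-D3(BJ)/def2-SVP, in electronic energy in the gas phase, raises the barrier, counted from the separated molecules, by 7.1 kcal/mol. For the second, going from B3LYP-D3(BJ)/def2-SVP to ωB97M-V/def2-TZVP//B3LYP-D3(BJ)/def2-SVP, in electronic energy in the gas phase, raises the barrier, counted from the separated molecules, by 7.8 kcal/mol.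

Now the barriers themselves, in the same order of levels. With the saddle point and the minima on both sides kept as optimised at B3LYP-D3(BJ)/def2-SVP, the barrier in electronic energy above the separated molecules in the gas phase comes to 30.7 kcal/mol at B3LYP-D3(BJ)/def2-SVP, 39.7 kcal/mol at B3LYP/def2-SVP, 37.8 kcal/mol at M06-2X/def2-TZVP and 38.4 kcal/mol at ωB97M-V/def2-TZVP.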